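`CC(C)(C)[C:6]1=[C:9](c2ccco2)[C:5](=[O:1])[C:2](=[O:10])[O:7]1`

I start with the drawing. C6 carries the tert-butyl group. C9 carries the furyl ring. C6 and C9 share the ring double bond. C5 holds O1 as a ring ketone, and C2 next to it holds O10. C2 is also bonded to the ring oxygen O7. The ring has five atoms.

I write the step down: `CC(C)(C)[C:6]1=[C:9](c2ccco2)[C:5](=[O:1])[C:2](=[O:10])[O:7]1>>CC(C)(C)[C:6]([C:9](c1ccco1)=[C:5]=[O:1])=[O:7].[C-:2]#[O+:10]`. Two bonds break: O7-C2 and C2-C5. C2 leaves with O10. C5-C9 rises to a double bond. O7-C6 rises to a double bond. C9-C6 drops to a single bond. C2-O10 rises to a triple bond.

The step drawn here, read from left to right, is a loss of carbon monoxide from a furan-2,3-dione to an alpha-oxoketene.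

How high should this climb be? The forecaster pictured the departing carbon twisting out of plane with both bonds stretching. It reasoned that the ring carbonyl at C2 should already resemble the leaving carbon monoxide. The forecaster expected the ketene to gain conjugation with the furyl ring and the new ketone. The forecaster expected the furyl ring to pull the barrier down slightly.

And the energy of the whole step? The forecaster reasoned that the two broken bonds would be repaid by the strong triple bond of carbon monoxide and the new cumulated double bond. It expected conjugation in the product to help as well. The forecaster concluded that the step should be close to thermoneutral and slightly uphill.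

Now I need an energy. Barriers are counted from the reactant at its lowest located minimum; unless something else is named they are given in electronic energy, in the gas phase, at ωB97M-V/def2-TZVP//B3LYP-D3(BJ)/def2-SVP.

I commit to the bare electronic count. The calculation gives a barrier in electronic energy above the reactant at its lowest located minimum at ωB97M-V/def2-TZVP//B3LYP-D3(BJ)/def2-SVP in the gas phase that comes to 31.5 kcal/mol.

The blind forecast of 33.0 kcal/mol for the barrier in electronic energy above the reactant at its lowest located minimum at ωB97M-V/def2-TZVP//B3LYP-D3(BJ)/def2-SVP in the gas phase came out 1.5 kcal/mol too high, which counts as a hit.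

Zero-point energy is my next kind, and I write down a barrier in electronic energy with zero-point energy above the reactant at its lowest located minimum at ωB97M-V/def2-TZVP//B3LYP-D3(BJ)/def2-SVP in the gas phase that comes to 28.4 kcal/mol. Enthalpy comes after it, with a barrier in enthalpy above the reactant at its lowest located minimum at ωB97M-V/def2-TZVP//B3LYP-D3(BJ)/def2-SVP in the gas phase that comes to 29.3 kcal/mol. Then I go to harmonic free energy and reach a barrier in free energy (harmonic, 1 atm) above the reactant at its lowest located minimum at ωB97M-V/def2-TZVP//B3LYP-D3(BJ)/def2-SVP in the gas phase that comes to 26.9 kcal/mol.

The soft vibrations need a word. In Grimme's treatment each vibration's entropy lies between that of a harmonic oscillator and that of a free rotor, the softer the vibration the closer to the rotor, and zero-point energy and enthalpy stay harmonic. That treatment brings a barrier in free energy (low modes after Grimme, 1 atm) above the reactant at its lowest located minimum at ωB97M-V/def2-TZVP//B3LYP-D3(BJ)/def2-SVP in the gas phase that comes to 27.5 kcal/mol.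

The standard state is my last switch. The harmonic treatment now brings a barrier in free energy (harmonic, 1 M) above the reactant at its lowest located minimum at ωB97M-V/def2-TZVP//B3LYP-D3(BJ)/def2-SVP in the gas phase that comes to 26.9 kcal/mol. Grimme's treatment brings a barrier in free energy (low modes after Grimme, 1 M) above the reactant at its lowest located minimum at ωB97M-V/def2-TZVP//B3LYP-D3(BJ)/def2-SVP in the gas phase that comes to 27.5 kcal/mol.

Where does the count start? The path has its own end point on the reactant side. From there I note a barrier in electronic energy above the minimum at the reactant end of the path at ωB97M-V/def2-TZVP//B3LYP-D3(BJ)/def2-SVP in the gas phase that comes to 31.5 kcal/mol.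

Now I turn to where the step leads. I note a reaction energy in electronic energy between the minima at the two ends of the path at B3LYP-D3(BJ)/def2-SVP in the gas phase that comes to 23.2 kcal/mol. I also take a reaction energy in electronic energy between the minima at the two ends of the path at ωB97M-V/def2-TZVP//B3LYP-D3(BJ)/def2-SVP in the gas phase that comes to 14.1 kcal/mol. Last I record a reaction energy in electronic energy between the separate, relaxed molecules of the two sides at ωB97M-V/def2-TZVP//B3LYP-D3(BJ)/def2-SVP in the gas phase that comes to 16.0 kcal/mol.

The blind forecast of 4.0 kcal/mol for the reaction energy in electronic energy between the separate, relaxed molecules of the two sides at ωB97M-V/def2-TZVP//B3LYP-D3(BJ)/def2-SVP in the gas phase came out 12.0 kcal/mol too low.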